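`CCO/[CH:8]=[CH:4]\[CH2:7][O:5][CH:6]=[CH2:9]>>CCO[C@@H:8]([CH2:9][CH:6]=[O:5])[CH:4]=[CH2:7]`

`N#CC/[CH:8]=[CH:4]\[CH2:7][O:5][CH:6]=[CH2:9]>>N#CC[C@@H:8]([CH2:9][CH:6]=[O:5])[CH:4]=[CH2:7]`

As drawn, from left to right, either reaction is a Claisen-type [3,3]-sigmatropic rearrangement of an allyl vinyl or allyl aryl ether, sulfide or amine.

What stays the same: the ethoxy member and the cyanomethyl member both start from a six-atom chain, C8, C4, C7, O5, C6, C9, with a double bond between C8 and C4 at one end and a double bond between C6 and C9 at the other, linked through the ether oxygen O5. In both, C9-C8 forms and O5-C7 breaks. C6-O5 rises to a double bond, C7-C4 rises to a double bond, C9-C6 drops to a single bond and C4-C8 drops to a single bond. The one change is the group on C8: an ethoxy group, bound through its oxygen, in the ethoxy member, and a cyanomethyl group, bound through its methylene carbon, in the cyanomethyl member. It sits directly on an atom that gains a bond. Both products are open-chain aldehydes: O5 is the aldehyde oxygen on C6, C7 is the terminal methylene of a vinyl group on C4, and C8 is a stereocentre carrying the changed group, that vinyl group and the C9 methylene.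

Gaps of 1.0 kcal/mol or less are left uncalled; the zero of both barriers is the reactant at its lowest located minimum; both media are asked on one set of geometries, optimised in the gas phase; the numbers compared are electronic energies at B3LYP-D3(BJ)/def2-SVP.

The ethoxy member's barrier stands at 26.9 kcal/mol and the cyanomethyl member's at 27.8 kcal/mol in the gas phase; at 0.9 kcal/mol apart the two are too close to call.

The barriers in a conductor-like polarizable continuum model of acetonitrile are 24.5 kcal/mol for the ethoxy member and 26.3 kcal/mol for the cyanomethyl member; the ethoxy member's is the lower by 1.8 kcal/mol.

The change from the gas phase to the conductor-like model of acetonitrile moves the ethoxy member's barrier by -2.4 kcal/mol and the cyanomethyl member's by -1.5 kcal/mol: the gap (the cyanomethyl member's barrier less the ethoxy member's) goes from +0.9 kcal/mol to +1.8 kcal/mol and so moves by 0.9 kcal/mol.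

With 1,479 pairs of 1,517 reactions of this class counted, barriers move by 1.3 kcal/mol in the median, gaps by 0.4 kcal/mol, each taken without its sign; in eight of ten pairs the gap moves by 1.0 kcal/mol at most; the order that is called in the gas phase, in 855 pairs, stands in the conductor-like model of acetonitrile in 730, is turned round in 1 and is too close to call in 124; this pair is among those counted.

For a further pair of this class, carry the gap over from the gas phase to the conductor-like model of acetonitrile unchanged and allow 1.0 kcal/mol, which covers eight cases of ten; a single barrier is another matter: its median move, 1.3 kcal/mol, is at least twice the gap's, 0.4 kcal/mol; these numbers leave aside how near the continuum model comes to the truth.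

For this pair the gap's move is 0.9 kcal/mol: within the 1.0 kcal/mol of eight in ten; too close to call in the gas phase, the pair's order is called in the conductor-like model of acetonitrile: the ethoxy member has the lower barrier.

How often such an estimate holds was counted on some computed cases of the class; for further cases it may hold less often.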